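`CC(=O)/[CH:7]=[N+:3](/C)[O-:4].CC[C:9]#[CH:8]`

The bonds to be made are C7-C9 and O4-C8, and the reaction as drawn carries these labels: `CC(=O)/[CH:7]=[N+:3](/C)[O-:4].CC[C:9]#[CH:8]>>CC[C:9]1=[CH:8][O:4][N:3](C)[C@@H:7]1C(C)=O`. As drawn, from left to right, this step is a 1,3-dipolar cycloaddition of a nitrone to an alkyne.

In the nitrone `CC(=O)/[CH:7]=[N+:3](/C)[O-:4]`, C7 carries one hydrogen and the ketone group and is double-bonded to N3. N3 bears a methyl group and a formal positive charge. O4, single-bonded to N3, bears a formal negative charge. In the alkyne `CC[C:9]#[CH:8]`, C8 is the terminal carbon with its hydrogen, and C9 bears the ethyl group. In the drawn product `CC[C:9]1=[CH:8][O:4][N:3](C)[C@@H:7]1C(C)=O`, N3, O4, C8, C9 and C7 make a ring of five atoms: N3, O4 and C7 come from the nitrone, C8 and C9 from the alkyne. No bond is drawn as broken outright. C7-N3 drops to a single bond, and C9-C8 goes from triple to double. The ethyl, methyl and ketone groups take part in no drawn bond change.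

The atoms to watch are C7, C9, O4 and C8, which start in separate molecules. Unless something else is named, barriers are counted from the complex of the two partners and given in electronic energy, in the gas phase, at B3LYP-D3(BJ)/def2-SVP. Here the bond orders are of Wiberg's kind, in the IAO basis. The distances to read are those between C7 and C9 and between O4 and C8. 1% into the stretch of the path in which the bonds change, the electronic energy at B3LYP-D3(BJ)/def2-SVP in the gas phase stands at 7.3 kcal/mol above the complex of the two partners; C7-C9 is 2.70 Å long (bond order 0.05), O4-C8 is 2.47 Å long (0.07).

The nitrone and the alkyne have to pass a transition state on the way to the ring. How high is it? The calculation finds a barrier of 16.8 kcal/mol above the complex of the two partners, in electronic energy at B3LYP-D3(BJ)/def2-SVP in the gas phase. Beside it stands a barrier of 19.3 kcal/mol above the complex of the two partners, in electronic energy at ωB97M-V/def2-TZVP//B3LYP-D3(BJ)/def2-SVP in the gas phase.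

Where does the transition state lie along the stretch in which C7-C9 and O4-C8 take shape? 43% of the stretch of the path in which the bonds change lies before the transition state. And how far have the bond changes come at that point? Judged by how far the bond changes have come at the transition state, 33% on average (under 40% early, over 60% late), the transition state is early; the per cent of the stretch says where it lies on the way, which is another measure.

Two new bonds link the nitrone to the alkyne: C7-C9 through carbon, O4-C8 through the oxygen. Do they change together, or one after the other? Along the path O4-C8 and C7-C9 change together. Along the path the bonds change in one stage.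

Which of the two has come further at the transition state? O4-C8 and C7-C9 are about equally far along at the transition state. And at which point of the stretch does each reach the middle of its change? C7-C9 reaches half of its change at 56% of the stretch of the path in which the bonds change, and O4-C8 reaches half of its change at 56% of that stretch.

On the other side of the transition state, the lengths to read are again those of C7-C9 and O4-C8. 97% into the stretch of the path in which the bonds change, the electronic energy at B3LYP-D3(BJ)/def2-SVP in the gas phase stands at 25.3 kcal/mol below the complex of the two partners; C7-C9 is 1.62 Å long (bond order 0.90), O4-C8 is 1.45 Å long (0.98). The path goes on beyond the point at 97% of that stretch: the energy there is still 13.1 kcal/mol above the minimum at the product end of the path. The whole path has a reaction energy that comes to -38.4 kcal/mol between the minima at the two ends of the path, in electronic energy at B3LYP-D3(BJ)/def2-SVP in the gas phase.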